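How high a barrier stands in front of two hydrogens that leave one ring for one carbon-carbon triple bond? Look at the reaction before we say anything about it: `Cl[C:7]1=[CH:5][CH2:3][CH2:1][CH:10]=[CH:8]1.C[C:6]#[C:9]C>>Cl[c:7]1[cH:5][cH:3][cH:1][cH:10][cH:8]1.C/[CH:6]=[CH:9]\C`.

As drawn, from left to right, this step is a transfer of two hydrogens from a cyclohexadiene to an alkyne, drawn as one step.

Partner A is `Cl[C:7]1=[CH:5][CH2:3][CH2:1][CH:10]=[CH:8]1`, which bears H1, C1, C3, C5, C7, C8, C10 and H3, and partner B is `C[C:6]#[C:9]C`, which bears C6 and C9. Now read the drawing with me. What has to form? H3 ends up on C6 and the former H1 on C9, so H3-C6 and H1-C9 are the two new bonds. What has to break? H3-C3 and C1-H1, which sit on neighbouring carbons of the six-membered ring. C6-C9 drops to a double bond, and the two partners leave as `Cl[c:7]1[cH:5][cH:3][cH:1][cH:10][cH:8]1` and `C/[CH:6]=[CH:9]\C`. Which groups stand nearby? C6 and C9 each carry a methyl group. C3 is bonded to C5 and C1 to C10, and those carbons belong to the drawn ring double bonds C7-C5 and C10-C8. The chlorine stands on C7, two ring bonds away from C3.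

So you have two questions to carry to the saddle point. Do the two hydrogens move as a pair, or does one go ahead of the other? And which way does charge travel?

One convention for what comes next: charges are IAO charges and bond orders are Wiberg bond orders in the IAO basis, at B3LYP-D3(BJ)/def2-SVP. The optimised saddle point has a single imaginary frequency of 1238i cm-1, and it shows lengths of 1.48 Å for H3-C6 and 1.48 Å for H1-C9 and 1.27 Å for H3-C3 and 1.27 Å for C1-H1 at the transition state. How do the two new bonds compare? The bond order of H3-C6 at the transition state, 0.33, and that of H1-C9, 0.33, are about the same. And the two old ones? The bond order of H3-C3 at the transition state, 0.59, and that of C1-H1, 0.59, are about the same. How far has each bond come? H3-C6, H1-C9, H3-C3 and C1-H1 are about equally far along at the transition state, and the four forming and breaking bonds have made 36% of their change in bond order on average at the transition state. You can follow this along the whole path as well: along the path H3-C6 and H1-C9 change together, and along the path C1-H1 and H3-C3 change together. What has become of the triple bond? The same structure carries a bond order of 2.32 for C6-C9 at the transition state. Where does this point lie between the two ends? The path has a single stage, and this is an early transition state.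

Now the charge. Which partner gives electrons? Partner A has given up 0.06 e of charge at the transition state, and partner B has taken up 0.06 e of charge at the transition state. Among the frontier orbitals, the gap from the HOMO of partner B to the LUMO of partner A at B3LYP-D3(BJ)/def2-SVP, 5.7 eV, is smaller than the gap from the HOMO of partner A to the LUMO of partner B at B3LYP-D3(BJ)/def2-SVP, 7.6 eV.

Time for the energies. Energies are given in electronic energy at ωB97M-V/def2-TZVP//B3LYP-D3(BJ)/def2-SVP in the gas phase and a barrier is counted from the complex of the two partners, unless something else is named. What does it cost to bend each partner into shape, and what comes back once they meet? The 27.5 kcal/mol of electronic energy to distort partner A, the 16.5 kcal/mol of electronic energy to distort partner B and the electronic interaction energy of -18.1 kcal/mol between them add up to the barrier of 25.9 kcal/mol in electronic energy above the separated molecules at B3LYP-D3(BJ)/def2-SVP in the gas phase.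

Back to the opening question: how high is it? The calculation gives a barrier that comes to 40.9 kcal/mol above the complex of the two partners, in electronic energy at ωB97M-V/def2-TZVP//B3LYP-D3(BJ)/def2-SVP in the gas phase. And where does the step end? It ends with a reaction energy of -42.5 kcal/mol between the minima at the two ends of the path, in electronic energy at ωB97M-V/def2-TZVP//B3LYP-D3(BJ)/def2-SVP in the gas phase.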